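Faced with `C(=O)(O)[C@@H](NC(=O)[C@H]([C@H]([NH2+:4][C@]([O-:10])(C)Oc1ccccc1)C)O)CC(C)C.c1c[nH:2][c:9](=[O:5])cc1>>C(C)(C[C@@H](C(=O)O)NC([C@@H](O)[C@H]([NH:4][C@@](C)([OH:10])Oc1ccccc1)C)=O)C.[c:9]1([n:2]cccc1)[OH:5]`, the forecaster thought of the pyridone as a carrier working at two points.

Which bonds change? Two bonds form, O10-H2 and H4-O5, and two break, N4-H4 and N2-H2. In the substrate N4 bears a positive charge and O10 a negative one, and both atoms are neutral in the first product. The second product carries a hydroxyl group on C9, with the former H4 on O5 and a bare ring nitrogen at N2.

In kind, the step is a proton relay through 2-pyridone which converts a zwitterionic tetrahedral adduct into the neutral one.

How high should the barrier be? The forecaster judged the bare alkoxide next to a positive nitrogen to be poorly stabilised. It expected the two molecules to be tightly bound, with short contacts at both ends. The forecaster reasoned that the heavy atoms would need to move very little. The forecaster inferred a figure for the barrier from these points.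

Where should the two protons stand at the saddle point? The forecaster reasoned that O10 was by far the strongest base present and that the ring N-H bond was fairly acidic, so H2 should go first. It reasoned that O5 would be a weak base toward H4 until the ring had developed anionic character. H2 should therefore lie close to O10 at the transition state. H4 should sit mostly on N4, with only a contact to O5.

Now the energies. For these, the zero is the minimum at the start of the path, with gas-phase free energy (298 K, 1 atm, Grimme's treatment of low modes), unless noted; at the start of the path the molecules form one complex. A neural network potential named OrbMol v2 produced the energies and coordinates.

What does the step give overall? Across it the calculation puts a -0.7 kcal/mol reaction energy, between the minima at either end, where the products stay together as one complex.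

How high is the saddle point? The computed answer is a barrier of 1.9 kcal/mol, and the blind forecast of 3.0 kcal/mol for the barrier ended up 1.1 kcal/mol too high. The path was followed from a single initial conformer.

One more convention comes in before the bonds: GFN2-xTB supplied the Wiberg bond orders.

Where is H2? The optimised saddle point has O10-H2 at 1.31 Å at the transition state, and the forecast of 1.15 Å for O10-H2 came out 0.16 Å too short. Its bond to N2 shows N2-H2 of length 1.04 Å at the reactant end and N2-H2 at 1.18 Å at the transition state. The same structure carries a bond order of 0.33 for O10-H2 and a bond order of 0.54 for N2-H2. In the product this hydrogen belongs to O10, with O10-H2 of length 1.01 Å at the product end of the path.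

What happens on the ring oxygen? In the pyridone O5 is drawn with a double bond to C9, and in the hydroxyl form of the ring it has a single bond to C9. Between the two drawings the calculation gives a bond order of 1.29 for O5-C9 at the saddle.

Where, finally, is H4? On the nitrogen side the reactant has N4-H4 of length 1.05 Å at the path's reactant end, and the saddle point has N4-H4 of length 1.42 Å at the transition state, which goes with a bond order of 0.29 for N4-H4. On the oxygen side the saddle point has a bond order of 0.57 for H4-O5, and the product has H4-O5 measuring 1.00 Å at the end of the path. The distance itself at the saddle point comes to H4-O5 at 1.12 Å at the saddle, and the forecast of 1.45 Å for H4-O5 lay 0.33 Å too long. The guess that H2 would go first did not hold, as the transfer of H4 is further along at the saddle point. The potential imitates ωB97M-V with def2-TZVPD. To match DFT on steps of this kind, the energy of the saddle point was lowered by three tenths of a kcal/mol.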